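Let us put the fluoro member on the board: `F[C:5]([CH:9]=[CH2:1])=[CH2:6].CN(C)C(=O)C[CH:2]=[O:8]>>CN(C)C(=O)C[C@@H:2]1[CH2:6][C:5](F)=[CH:9][CH2:1][O:8]1`. We read the left side first. The diene `[CH2:1]=[CH:9][C:5](=[CH2:6])F` carries its fluorine on C5, and C5 stands next to C6, the methylene end that bonds to the aldehyde carbon C2. C5 itself forms no new bond. The other end of the diene, C1, bonds to the aldehyde oxygen O8, and between C5 and C1 sits C9. The aldehyde `CN(C)C(=O)C[CH:2]=[O:8]` has a methylene on C2, and that methylene bears the dimethylamide group. Two bonds form, C6-C2 and C1-O8, and a ring of six atoms closes in the product `CN(C)C(=O)C[C@@H:2]1[CH2:6][C:5](F)=[CH:9][CH2:1][O:8]1`, with the halogen still on C5. Now we make one change. We swap the fluorine for chlorine, which gives the diene `C=CC(=C)Cl`, and we keep the aldehyde as it is. Both members go through the endo transition state.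

What would one expect from these drawings alone? The forecaster reasoned that the diene would attack the aldehyde carbonyl as the nucleophile. It thought that a halogen lone pair would push density onto C6 and help that attack. It expected the inductive pull of the halogen to weaken the diene as a donor. The forecaster judged that fluorine would be the stronger inductive withdrawer, with a net effect less favourable than that of chlorine. The forecaster pictured chlorine as softer and more polarizable, and it expected chlorine to withdraw less. The forecaster concluded that the chloro member should have the lower barrier, and it guessed a figure for the gap.

Unless the sentence names something else, read every energy as electronic energy at ωB97M-V/def2-TZVP on geometries from B3LYP-D3(BJ)/def2-SVP in the gas phase and every barrier as measured from the separated molecules. The blind forecast that the chloro member would have the lower barrier holds: the barrier in electronic energy above the separated molecules at ωB97M-V/def2-TZVP//B3LYP-D3(BJ)/def2-SVP in the gas phase for the fluoro member, 23.3 kcal/mol, is higher than that for the chloro member, 21.4 kcal/mol. Now the size of the gap. The barrier in electronic energy above the separated molecules at ωB97M-V/def2-TZVP//B3LYP-D3(BJ)/def2-SVP in the gas phase of the fluoro member lies 1.9 kcal/mol above that of the chloro member. The blind forecast of 1.2 kcal/mol for the gap by which the chloro member would lie below the other, both barriers taken in electronic energy above the separated molecules at ωB97M-V/def2-TZVP//B3LYP-D3(BJ)/def2-SVP in the gas phase, came out 0.7 kcal/mol too small, which counts as a hit.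

Then we turn to the two saddle points, and one convention comes in here: bond orders are Wiberg bond orders in the IAO basis and charges are IAO charges, at B3LYP-D3(BJ)/def2-SVP. We start with the carbon-carbon bond beside the halogen: C6-C2 at the transition state of the fluoro member, 1.99 Å, is shorter than that bond at the transition state of the chloro member, 2.03 Å. At the other end of the diene we look at the carbon-oxygen bond, where C1-O8 at the transition state of the fluoro member, 2.08 Å, is longer than that bond at the transition state of the chloro member, 2.02 Å. How evenly do these bonds form within one member? C6-C2 is further along than C1-O8 at the transition state of the fluoro member. And where on the path do the saddle points stand? The transition state is central in both members.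

Charges come next, on the atoms of the new bonds. The charge on C6 at the transition state of the chloro member, -0.30 e, is more positive than that at the transition state of the fluoro member, -0.33 e. The oxygen shows a charge of -0.47 e on O8 at the transition state of the fluoro member, beside a charge of -0.45 e on O8 at the transition state of the chloro member. For the two remaining carbons, the two members are about the same in the charge on C1 and the charge on C2, all at the transition state. The step ends in the ring of the product, and there the reaction energy in electronic energy between the separate, relaxed molecules of the two sides at ωB97M-V/def2-TZVP//B3LYP-D3(BJ)/def2-SVP in the gas phase for the fluoro member, -28.9 kcal/mol, is higher than that for the chloro member, -30.0 kcal/mol. One more look at the two barriers: the barrier in electronic energy above the separated molecules at B3LYP-D3(BJ)/def2-SVP in the gas phase for the fluoro member, 18.1 kcal/mol, is higher than that for the chloro member, 15.6 kcal/mol.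

And how does the C1-O8 distance at the transition state go with the barrier in this pair?

In this pair the lower barrier in electronic energy above the separated molecules at ωB97M-V/def2-TZVP//B3LYP-D3(BJ)/def2-SVP in the gas phase goes with the shorter C1-O8 distance at the transition state.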